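Begin with the groups next to the iron in this step, where an iron dihydride complex meets a ketone: `c1ccc(COc2cc3n(n2)CCC[C:3]3=[O:2])cc1.[FeH2:6]<-1<-2(<-[C-]#[O+])<-[NH:8](CC[P:4]1(C)C)CC[P:9]2(C)C>>[FeH+:6]<-1<-2(<-[C-]#[O+])<-[NH:8](CC[P:4]1(C)C)CC[P:9]2(C)C.c1ccc(COc2cc3n(n2)CCC[C@@H:3]3[O-:2])cc1`. What sits on the metal? At the start Fe6 carries carbon monoxide and an amine pincer with two dimethylphosphino arms. Two hydrides, H6a and H6b, complete its set, and H8 sits on the amine nitrogen N8. In the ketone, C3 carries O2 by a double bond, on a six-membered ring fused to a pyrazole that bears a benzyloxy group. The two drawn molecules make up a single complex at the start. What happens here is the shift of a hydride from a pincer complex of iron to a carbonyl group, as far as the ion pair. By the drawing, C3-H6a forms while Fe6-H6a breaks. The source of energies and structures is a neural network potential, OrbMol v2. All three points were computed with paired spins, as a singlet.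

The forecaster saw the drawing, the kind of step, the method and a note on the starting form, and no number. The forecaster took H6a to sit opposite the second hydride, H6b, each weakening the bond of the other, which left Fe6-H6a long, electron-rich and ready to leave. The small dimethylphosphino arms pushed density onto iron and added little crowding, while the carbon monoxide drew some density away yet promised to stabilise the cationic iron fragment left behind. H8 on N8 looked like a good donor, able to hold the developing alkoxide at O2 by a hydrogen bond, and that favoured an outer-sphere path with no need for a vacant site. C3 seemed a moderately poor electrophile, conjugated to the electron-rich pyrazole ring with its benzyloxy donor, and the loss of that conjugation on reduction was taken to raise both the barrier and the end energy a little. All this led the forecaster to a modest barrier and a saddle point slightly early to central, with the new bond to H6a still long. Charge separation was costly in the gas phase, the forecaster reasoned, but the two ions stayed in contact, with O2 tightly held by H8 and perhaps leaning towards the open site on Fe6, which recovered much of the electrostatic cost and left the end slightly uphill of the start.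

Now for the calculation. OrbMol v2 approximates ωB97M-V/def2-TZVPD; a small network taught at that level on similar steps corrected its electronic energies. How far does the system climb? The scale is gas-phase electronic energy, from the starting form. The path opens with a climb of 7.2 kcal/mol to the saddle point. The barrier starts from a single conformer and arrangement of the partners, and a lower one is not ruled out. The forecast of 11.0 kcal/mol for the barrier proved 3.8 kcal/mol too high. The second minimum sits 4.8 kcal/mol above the first, and the guess for end minus start, 3.0 kcal/mol, came out 1.8 kcal/mol too low. That leaves a barrier that comes to 2.4 kcal/mol for the way back. In one direction, forward or back, the barrier is near the error of the method. Zero-point energy is missing from the electronic energies, while a hydrogen moves in this step.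

How does the moving hydride sit between its two partners? Fe6-H6a is 1.64 Å at the saddle point, and on Fe6-H6a at the transition state the forecaster gave 1.67 Å, which is 0.03 Å too long. C3-H6a is 1.58 Å in the transition structure, and the guess for C3-H6a at the saddle, 1.60 Å, lay 0.02 Å too long. N8-H8 is 1.03 Å at the transition state, and at the saddle point O2···H8 comes to 2.10 Å. O2-C3 is 1.25 Å in the transition structure. Fe6-H6b comes to 1.54 Å at the saddle. Fe6-P9 comes to 2.20 Å at the transition state, and at the saddle point Fe6-P4 is 2.18 Å. Where does the step stop? The step ends at an ion pair, in which O2 is held by H8 on N8. At the end H6a still bridges to Fe6, a contact that is not drawn. Bond lengths at the start and the end are left out, as too few were checked.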